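`C[C:9]1(C)[CH:7]=[CH:8][CH:5]=[C:1](c2ncco2)[S:3]1>>C[C:9](C)=[CH:7]/[CH:8]=[CH:5]\[C:1](c1ncco1)=[S:3]`

`CCO[C:1]1=[CH:5][CH:8]=[CH:7][C:9](C)(C)[S:3]1>>CCO[C:1](/[CH:5]=[CH:8]\[CH:7]=[C:9](C)C)=[S:3]`

One class holds both reactions shown: taken from left to right as drawn, either one is a six-electron ring opening of a 2H-thiopyran, in which the bond from sulfur to the saturated ring carbon breaks, to an open-chain thiocarbonyl compound with a cis middle double bond.

The single change between the two structures is the group on C1: an oxazol-2-yl ring, joined through the carbon between its nitrogen and its oxygen, in the oxazol-2-yl member, and an ethoxy group, joined through its oxygen, in the ethoxy member. On the left-hand side of each reaction stands a six-membered ring holding one sulfur atom, with two methyl groups on its saturated carbon. In ring order its atoms are S3, C1, C5, C8, C7 and C9. The right-hand side is an open chain of the same atoms, with S3 at one end and C9, still carrying the methyl groups, at the other. In both members the S3-C9 bond breaks. S3-C1, C9-C7 and C8-C5 are single bonds on the left-hand side and double bonds on the right-hand side. C7-C8 and C5-C1 are double bonds on the left-hand side and single bonds on the right-hand side. The changed group sits directly on C1 on both sides. On the left-hand side, C1 is a ring atom bonded to S3, one end of the bond that breaks. On the right-hand side, C1 is the thiocarbonyl carbon.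

Gas phase and electronic energy are common to the four reaction energies; the four numbers rest on the structures optimised at B3LYP-D3(BJ)/def2-SVP; right-hand side less left-hand side, taken between the reactant and the product, each at its lowest located minimum: that is either member's reaction energy; lower means more negative or less positive, and a lower member is named only where the two differ by more than 1.0 kcal/mol.

For the reaction energy at B3LYP/def2-SVP the calculation returns 8.5 kcal/mol for the oxazol-2-yl member and -5.0 kcal/mol for the ethoxy member; the two differ by 13.5 kcal/mol, with the ethoxy member the lower.

At B3LYP-D3(BJ)/def2-SVP the reaction energy of the oxazol-2-yl member is 12.4 kcal/mol and that of the ethoxy member -1.3 kcal/mol: a difference of 13.7 kcal/mol, and the ethoxy member lies lower.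

On paper, the ethoxy member's reaction forwards and the oxazol-2-yl member's backwards add up to an exchange, whose energy is the ethoxy member's reaction energy less the oxazol-2-yl member's.

The shifts from B3LYP/def2-SVP to B3LYP-D3(BJ)/def2-SVP are +3.9 kcal/mol (the oxazol-2-yl member) and +3.7 kcal/mol (the ethoxy member); the difference was -13.5 kcal/mol and becomes -13.7 kcal/mol: a change of 0.2 kcal/mol.

In this class, where 263 pairs of 242 reactions are counted, 0.3 kcal/mol is the median size of a difference's change, 3.0 kcal/mol that of a reaction energy's shift; in eight pairs out of ten the change is 1.5 kcal/mol or less; of 220 pairs with a lower member at B3LYP/def2-SVP, that member is still the lower at B3LYP-D3(BJ)/def2-SVP in 215, the other one in none, and the call is too close in 5; that count includes this pair.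

Given a further pair from this class, the difference at B3LYP/def2-SVP serves as the estimate at B3LYP-D3(BJ)/def2-SVP, to within 1.5 kcal/mol eight times out of ten; the ranking is kept in 215 of 220 ranked pairs; single reaction energies are shifted at least twice as much, 3.0 kcal/mol against 0.3 kcal/mol in the median; agreement between the two settings is counted; the accuracy of either level is a separate matter.

This pair's own difference changes by 0.2 kcal/mol between the two settings, within the rule's 1.5 kcal/mol; the ethoxy member stays the lower member, at B3LYP/def2-SVP and at B3LYP-D3(BJ)/def2-SVP.

How often such an estimate holds was counted on some computed cases of the class; for further cases it may hold less often.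

On the same geometries the more reliable ωB97M-V/def2-TZVP gives reaction energies of +19.8 kcal/mol for the oxazol-2-yl member and +5.5 kcal/mol for the ethoxy member. In electronic energy the step for the ethoxy member is therefore uphill, not downhill.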